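The forecaster could see the two drawn molecules, the product, the bonds that change, the level of theory and the medium; no computed number was in view. The reaction reads `[CH2:5]=[N+:3]=[N-:4].COC(=O)[C:9](NC(C)=O)=[CH2:1]>>COC(=O)[C@@:9]1(NC(C)=O)[N:4]=[N:3][CH2:5][CH2:1]1`. Partner A is `[CH2:5]=[N+:3]=[N-:4]`, which bears N3, N4 and C5, and partner B is `[CH2:1]=[C:9](NC(C)=O)C(=O)OC`, which bears C1 and C9. In partner A the methylene carbon C5 is joined to N3, which bears the formal positive charge, and N3 is joined to the terminal N4, which bears the formal negative charge. In partner B the methylene carbon C1 is doubly bonded to C9, and C9 carries both the methyl ester group and the acetamido group. In the product a new bond C5-C1 forms and a new bond N4-C9 forms, so the product holds a ring of five atoms in which the two nitrogen atoms are joined by a double bond. C1-C9 drops to a single bond, and C5-N3 drops to a single bond.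

From these structures the forecaster reasoned that the two new bonds need not develop to the same extent. The forecaster thought that the two substituents on C9 would stabilise any charge building up there. It reasoned that C5 should therefore attack the unsubstituted C1. The forecaster judged N4 to be the weaker nucleophilic end of partner A, and it expected the nitrogen end to reach the substituted C9 with delay. One would then expect a shorter carbon-carbon contact and a longer nitrogen-carbon contact at the saddle point. On the height of the barrier, the forecaster argued that the partners should complement each other electronically and that the attacked alkene end should be open to approach. The forecaster thought that the acetamido group would ease charge separation, though it thought that the same group would weaken the acceptor character of the alkene somewhat. The forecaster concluded that the reaction should be facile. The forecaster inferred that long forming bonds and largely intact double bonds should place the saddle point near the reactant side of the path.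

The geometry comes first. At the optimised saddle point the reacting atoms form a ring of five atoms, with the ester carbonyl group in the s-trans arrangement relative to the reacting C1-C9 double bond. For the carbon-carbon contact the optimised structure has a C5-C1 distance of 2.12 Å at the transition state. The forecast of 2.20 Å for C5-C1 was 0.08 Å too long, which counts as a hit. The product end of the path shows a C5-C1 distance of 1.53 Å at the product end of the path. The nitrogen-carbon contact appears with an N4-C9 distance of 2.57 Å at the transition state. As to this second distance, the forecast of 2.70 Å for N4-C9 was 0.13 Å too long, which counts as a hit. This bond ends with an N4-C9 distance of 1.54 Å at the product end of the path.

How far the bonding has come is the next question, and here bond orders are Wiberg bond orders in the IAO basis and charges are IAO charges, at B3LYP-D3(BJ)/def2-SVP. In this measure, C5-C1 has made 40% of its change in bond order at the transition state, and N4-C9 has made 17% of its change in bond order. On average the two forming bonds stand at 29% of their change in bond order. The bonds that give up bond order show a bond order of 1.48 for C1-C9, a bond order of 1.29 for C5-N3 and a bond order of 2.34 for N3-N4, whose computed order falls over the reaction although it is drawn as a double bond on both sides. Concerning the place of the saddle point on the path, the blind forecast that the transition state would be early holds: the saddle point is early. As for the course of the path, along the path the bonds change in one stage.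

The energies remain. By convention, energies are given in electronic energy at ωB97M-V/def2-TZVP//B3LYP-D3(BJ)/def2-SVP in the gas phase, unless something else is named, and a barrier is counted from the separated molecules. A split of the barrier into contributions of the partners is available: the 13.4 kcal/mol of electronic energy to distort partner A, the 7.6 kcal/mol of electronic energy to distort partner B and the electronic interaction energy of -16.2 kcal/mol between them add up to the barrier of 4.8 kcal/mol in electronic energy above the separated molecules at B3LYP-D3(BJ)/def2-SVP in the gas phase. Between the two sides of the equation the computation finds a reaction energy of -36.6 kcal/mol in electronic energy between the separate, relaxed molecules of the two sides at ωB97M-V/def2-TZVP//B3LYP-D3(BJ)/def2-SVP in the gas phase. The climb to the saddle point comes out as a 9.1 kcal/mol barrier in electronic energy above the separated molecules at ωB97M-V/def2-TZVP//B3LYP-D3(BJ)/def2-SVP in the gas phase. The blind forecast of 12.5 kcal/mol for the barrier in electronic energy above the separated molecules at ωB97M-V/def2-TZVP//B3LYP-D3(BJ)/def2-SVP in the gas phase was 3.4 kcal/mol too high.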